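What would somebody see, with only the structures in hand? This: `CC(C)[CH2:3][C:2]([N-:6][O:5][C:8](C)=O)=[O:9]>>C[C:8](=O)[O-:5].CC(C)[CH2:3][N:6]=[C:2]=[O:9]`. As drawn, from left to right, this step is a Lossen rearrangement of an O-acyl hydroxamate anion to an isocyanate and a carboxylate ion.

The forecaster reasoned that the lone pair on N6 should push out acetate as a good leaving group. I check the drawing before going on. C3 is the methylene carbon of the isobutyl group, and it is bonded to the carbonyl carbon C2. C2 also bears O9 and the anionic N6. N6 is bonded to O5, and O5 carries the acetyl group through C8. In the isocyanate, C3 sits on N6. So C3-N6 forms, C3-C2 breaks and N6-O5 breaks. C2-N6 rises to a double bond. I commit to that reading.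

Back to the forecaster's line of thought. The forecaster expected N6-O5 to be clearly stretched at the transition state. It reasoned that a plain primary carbon would migrate less readily than a branched one. It expected C3-C2 to stretch noticeably but not drastically. It pictured C3 bridging C2 and N6. The forecaster concluded that the saddle point should fall near the middle of the path. It judged that a decent leaving group and a plain alkyl migrant should set the height of the barrier.

Now the calculation, one bond at a time. I start with the carbon-carbon bond that breaks. The optimised structures have C3-C2 measuring 1.53 Å at the reactant end of the path, then C3-C2 measuring 1.73 Å at the transition state. The forecast of 1.95 Å for C3-C2 was 0.22 Å too long.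

Next, the nitrogen-oxygen bond. The calculation has N6-O5 measuring 1.46 Å at the reactant end of the path, then N6-O5 measuring 2.21 Å at the transition state. For this bond, the forecast of 1.85 Å for N6-O5 was 0.36 Å too short.

That leaves the bond that forms. Here I note C3-N6 measuring 2.05 Å, then C3-N6 measuring 1.44 Å at the product end of the path.

Is this structure a true saddle point? It carries a single imaginary frequency of 508i cm-1. Which motion dominates that mode is a question for the shares. N6-O5 makes up 48% of the stretching of the three forming and breaking bonds in the imaginary mode. Along the path the bonds change in one stage.

I want bond orders and charges now. The bond orders are of Wiberg's kind, in the IAO basis and the charges are IAO charges, at B3LYP-D3(BJ)/ma-def2-SVP (with p functions on hydrogen). For the three main bonds I note a C3-N6 bond order of 0.31 at the transition state, a C3-C2 bond order of 0.57 and an N6-O5 bond order of 0.22. Around the carbonyl carbon I note a C2-N6 bond order of 1.75 and a C2-O9 bond order of 1.59. The departing oxygen comes next, with -0.28 e on O5 at the reactant end of the path, then -0.60 e on O5 at the transition state.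

How far has each bond come? C3-N6 has covered 30% of the way to its product bond order. C3-C2 has covered 41% of the way to its product bond order. N6-O5 has covered 75% of the way to its product bond order. The three forming and breaking bonds have made 49% of their change in bond order on average. Where does that put the saddle point on the path? The blind forecast that the transition state would be central holds: the saddle point is central.

The energy is the remaining question. Barriers are counted from the minimum at the reactant end of the path; unless something else is named they are given in electronic energy, in a conductor-like polarizable continuum model of water, at B3LYP-D3(BJ)/def2-TZVP//B3LYP-D3(BJ)/ma-def2-SVP (with p functions on hydrogen); the geometries were optimised in that medium too. For the whole step the calculation gives a reaction energy of -32.1 kcal/mol in electronic energy between the minima at the two ends of the path at B3LYP-D3(BJ)/def2-TZVP//B3LYP-D3(BJ)/ma-def2-SVP (with p functions on hydrogen) in a conductor-like polarizable continuum model of water. How high is the climb? The barrier in electronic energy above the minimum at the reactant end of the path in a conductor-like polarizable continuum model of water, always with the saddle point and the minima on both sides as optimised at B3LYP-D3(BJ)/ma-def2-SVP (with p functions on hydrogen), comes to 26.5 kcal/mol at B3LYP-D3(BJ)/ma-def2-SVP (with p functions on hydrogen), 30.5 kcal/mol at M06-2X/def2-TZVP, 29.7 kcal/mol at ωB97M-V/def2-TZVP, 29.0 kcal/mol at ωB97X-D/def2-TZVP and 23.7 kcal/mol at B3LYP-D3(BJ)/def2-TZVP. The blind forecast of 24.0 kcal/mol for the barrier in electronic energy above the minimum at the reactant end of the path at B3LYP-D3(BJ)/def2-TZVP//B3LYP-D3(BJ)/ma-def2-SVP (with p functions on hydrogen) in a conductor-like polarizable continuum model of water was 0.3 kcal/mol too high, which counts as a hit.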